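The question: how high is the barrier of the step `Fc1ccccc1[C:3]1=[C:7](C(F)(F)F)[CH2:4][C:5](=[O:8])[CH2:9]1>>[O+:8]#[C-:5].Fc1ccccc1[C:3](=[CH2:9])[C:7](C(F)(F)F)=[CH2:4]` at each level of theory applied to one set of geometries?

The carbonyl carbon C5 sits in a five-membered ring between two methylene carbons, C4 and C9. C4 is bonded to C7, which carries the trifluoromethyl group. C9 is bonded to C3, which carries the fluorophenyl group. C3 and C7 share the double bond of the ring. Two bonds break, C9-C5 and C4-C5, and C5 leaves the ring with O8 as carbon monoxide. In the drawn product, C9-C3 rises to a double bond, C7-C4 rises to a double bond, C5-O8 rises to a triple bond, and C3-C7 drops to a single bond. As drawn, from left to right, this step is a cheletropic loss of carbon monoxide from a cyclic ketone to a diene.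

The saddle point and the minima on both sides were optimised at B3LYP-D3(BJ)/def2-SVP, and each other level is a single point on those geometries. How high does the saddle point stand above the ketone? Which way does the barrier shift at each single-point level, and by how much? What energy separates the molecules of the two sides?

Barriers are counted from the reactant at its lowest located minimum; unless something else is named they are given in electronic energy, in the gas phase, at B3LYP-D3(BJ)/def2-SVP. Take first the level that keeps this functional and changes the basis set. Set against B3LYP-D3(BJ)/def2-SVP, B3LYP-D3(BJ)/def2-TZVP//B3LYP-D3(BJ)/def2-SVP lowers the barrier, counted from the reactant at its lowest located minimum, by 3.5 kcal/mol, both in electronic energy in the gas phase. Then take the level that changes both functional and basis set. Set against B3LYP-D3(BJ)/def2-SVP, M06-2X/6-311+G(d,p)//B3LYP-D3(BJ)/def2-SVP lowers the barrier, counted from the reactant at its lowest located minimum, by 1.2 kcal/mol, both in electronic energy in the gas phase.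

Now the barriers themselves, starting from the level of the geometries and keeping the same order. With the saddle point and the minima on both sides kept as optimised at B3LYP-D3(BJ)/def2-SVP, the barrier in electronic energy above the reactant at its lowest located minimum in the gas phase comes to 55.6 kcal/mol at B3LYP-D3(BJ)/def2-SVP, 52.1 kcal/mol at B3LYP-D3(BJ)/def2-TZVP and 54.4 kcal/mol at M06-2X/6-311+G(d,p).

The other end of the path is the separate pair `[C-]#[O+]` and `C=C(C(=C)C(F)(F)F)c1ccccc1F`. For the level of the geometries, the step has a reaction energy of 32.9 kcal/mol in electronic energy between the separate, relaxed molecules of the two sides at B3LYP-D3(BJ)/def2-SVP in the gas phase. Next in the same order comes a reaction energy of 25.7 kcal/mol in electronic energy between the separate, relaxed molecules of the two sides at B3LYP-D3(BJ)/def2-TZVP//B3LYP-D3(BJ)/def2-SVP in the gas phase. The third entry is a reaction energy of 25.3 kcal/mol in electronic energy between the separate, relaxed molecules of the two sides at M06-2X/6-311+G(d,p)//B3LYP-D3(BJ)/def2-SVP in the gas phase.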